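I look at `C[CH:4]([CH:1]=O)[CH:5]=[C:2]=N` and read off what sits where. C4 is a saturated carbon. It carries a methyl group, a hydrogen, the formyl carbon C1 and the neighbour C5. C5 is doubly bonded to C2, and C2 is doubly bonded to a terminal nitrogen, so C2 is the middle atom of a cumulated unit. C1 has its own oxygen, drawn as a double bond.

Now the product, `[H]/N=[C:2]([CH:1]=O)\[CH:5]=[CH:4]/C`. The formyl group sits on C2. I set the two drawings side by side and list the changes. C1-C4 breaks. C2-C1 forms. C5-C4 rises to a double bond. C2-C5 drops to a single bond. The carbon-nitrogen double bond on C2 stays, and the nitrogen keeps its hydrogen, now written out in the drawing. The four reacting atoms C1, C4, C5 and C2 make a ring of four at the saddle point. I commit to that frame: one formyl carbon, bound to C4 in one picture and to C2 in the other.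

What would one expect without numbers? The forecaster reasoned that C2 should accept the incoming C1 willingly. It reasoned that the methyl group on C4 should ease the loosening of C1-C4. The forecaster thought the migrating carbon would have to bridge two centres with poor overlap, so the climb was expected to be costly. The forecaster argued that the departing bond should be much weakened before the new contact becomes strong. It therefore expected both partial bonds to be long, with the forming contact expected to be the longer of the two.

Next I ask for the geometry at the saddle point. The calculation gives this comparison of the two partial bonds: C2-C1 at the transition state, 1.99 Å, is shorter than C1-C4, 2.04 Å. On the forming contact: the blind forecast of 2.30 Å for C2-C1 at the transition state came out 0.31 Å too long. On the breaking bond: the forecast of 2.15 Å for C1-C4 came out 0.11 Å too long, which counts as a hit.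

Lengths alone do not tell me how far each bond has changed. I need a definition here: by bond order is meant the Wiberg bond order in the IAO basis, by charge the IAO charge, at B3LYP-D3(BJ)/def2-SVP on the data set's geometries. With that, the calculation gives a bond order of 0.38 for C2-C1 at the transition state and a bond order of 0.41 for C1-C4. On how far each has come: C2-C1 has made 40% of its change in bond order, and C1-C4 has made 59% of its change in bond order. On the two changing bonds: the blind forecast that C1-C4 would be further along than C2-C1 at the transition state holds: at the transition state, C1-C4 is further along than C2-C1. The frame responds as well, and the calculation gives a bond order of 1.23 for C5-C4 at the transition state and a bond order of 1.25 for C2-C5. Where does the saddle point stand between the two sides? On average the two forming and breaking bonds stand at 49% of their change in bond order, and this is a central transition state.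

How is charge spread over the three carbons that share the formyl group? The calculation gives C1 with a charge of 0.23 e at the transition state, C4 with a charge of -0.19 e and C2 with a charge of 0.12 e.

Now the energies. I fix the convention: energies are given in electronic energy at B3LYP-D3/TZVP in the gas phase, unless something else is named, and a barrier is counted from the reactant as the data set optimised it on its own. The RGD1 data set reports no path followed from this saddle point at a DFT level; it assigned the saddle point to this reaction with a trained classifier; the energies, at B3LYP-D3/TZVP, are the set's own, and the bond orders and charges are ours, at B3LYP-D3(BJ)/def2-SVP on the set's geometries.

How high is the climb? The calculation gives a barrier in electronic energy at B3LYP-D3/TZVP in the gas phase (above the reactant as the data set optimised it on its own) that comes to 63.4 kcal/mol. On the barrier: the blind forecast of 31.0 kcal/mol for the barrier in electronic energy at B3LYP-D3/TZVP in the gas phase (above the reactant as the data set optimised it on its own) came out 32.4 kcal/mol too low. How do the two sides compare? The calculation gives a reaction energy in electronic energy at B3LYP-D3/TZVP in the gas phase (between the molecules of the two sides, each as the data set optimised it on its own) that comes to -6.9 kcal/mol. For the way back the calculation gives a reverse barrier of 70.3 kcal/mol in electronic energy at B3LYP-D3/TZVP in the gas phase (above the product as the data set optimised it on its own).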